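`COC(=O)C[C:2]#[N+:3][S-:1].c1cncc([C:4]#[CH:8])c1>>COC(=O)C[c:2]1[n:3][s:1][c:4](-c2cccnc2)[cH:8]1`

`COC(=O)C[C:2]#[N+:3][S-:1].c1coc([C:4]#[CH:8])n1>>COC(=O)C[c:2]1[n:3][s:1][c:4](-c2ncco2)[cH:8]1`

Taken from left to right as drawn, the one reaction is a 1,3-dipolar cycloaddition of a nitrile sulfide to an alkyne and so is the other.

Same in both: the nitrile sulfide on the left-hand side, a methyl ester whose methylene carbon is attached to C2, with C2 triple-bonded to N3 and N3 bonded to S1. N3 carries the formal plus charge, S1 the formal minus. Its partner on the left-hand side is a terminal alkyne in both cases: C4 triple-bonded to C8, with the alkyne hydrogen on C8.

On the right-hand side of each reaction stands one molecule, with a five-membered ring running C2, N3, S1, C4, C8 and back to C2, and no formal charges. New on the right, for both: C2-C8 forms and S1-C4 forms, and these two new bonds close the ring. No pair of labelled atoms comes apart: C2-N3 and C8-C4, triple on the left-hand side, are ring bonds on the right-hand side.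

The one thing changed is the group on C4. In the 3-pyridyl member it is a six-membered ring with one nitrogen, joined through a carbon with a single ring carbon between it and that nitrogen. In the oxazol-2-yl member it is a five-membered ring with one oxygen and one nitrogen, joined through the carbon between those two. On both sides of both reactions this group is bonded directly to C4, an atom whose bonds change: on the left an alkyne carbon, on the right the ring carbon bonded to S1.

Which member has the lower, that is the more negative, reaction energy is said only for differences above 1.0 kcal/mol; the four numbers rest on the structures optimised at B3LYP-D3(BJ)/def2-SVP, on which the harmonic frequencies are computed at the same level; for both members the reaction energy is taken between the separate, relaxed molecules of the two sides, right-hand side less left-hand side; what is compared throughout is the reaction energy at B3LYP-D3(BJ)/def2-SVP in the gas phase; the conditions behind a free energy are an ideal gas at 1 atm for each molecule, and 298.15 K; two molecules end as one in both reactions: translation and rotation are given up for vibration, a loss of entropy that the free energy counts and the electronic energy does not.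

In electronic energy the reaction energy of the 3-pyridyl member is -84.2 kcal/mol and that of the oxazol-2-yl member -88.2 kcal/mol: the oxazol-2-yl member is lower in reaction energy by 4.0 kcal/mol.

Taken in free energy, the reaction energy is -66.1 kcal/mol in the 3-pyridyl member's case and -70.2 kcal/mol in the oxazol-2-yl member's; the difference comes to 4.1 kcal/mol, and the lower value belongs to the oxazol-2-yl member.

Run the oxazol-2-yl member's reaction forwards and the 3-pyridyl member's backwards, on paper: the energy of that exchange is the oxazol-2-yl member's reaction energy less the 3-pyridyl member's.

The step from electronic energy to free energy changes the reaction energy of the 3-pyridyl member by +18.1 kcal/mol and that of the oxazol-2-yl member by +18.0 kcal/mol; the difference between the two changes by 0.1 kcal/mol, from -4.0 kcal/mol to -4.1 kcal/mol.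

From 281 reactions of this class 363 pairs were formed and counted: a reaction energy shifts by 16.9 kcal/mol in the median, a difference by 0.3 kcal/mol (sizes only); eight in ten differences change by 0.8 kcal/mol at most; for the 186 pairs that can be ranked in electronic energy, the ranking in free energy is the same in 170, reversed in none and too close to call in 16; this pair is part of that count.

If a further pair from the class is to be judged, no correction is applied: the difference in electronic energy is taken over in free energy, and eight times out of ten that misses by 0.8 kcal/mol or less; of the 186 ranked pairs the ranking survives in 170; for a single reaction energy the median shift is 16.9 kcal/mol, two times the difference's 0.3 kcal/mol or more; the counts compare one setting with the other and give no verdict on the harmonic treatment.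

Held against that rule, this pair's difference changes by 0.1 kcal/mol, within the rule's 0.8 kcal/mol; the ranking is the same both times: the oxazol-2-yl member lies lower in electronic energy and in free energy.

How often such an estimate holds was counted on some computed cases of the class; for further cases it may hold less often.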